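Notes to self, starting where the two molecules are still separate and every bond is as drawn. One partner is `[CH:5]#[N+:4][CH2-:7]`: three heavy atoms in a row, C5, N4 and C7, with the formal plus on N4 and the formal minus on the methylene carbon C7. The other is `COC[CH:1]=[CH2:9]`, an alkene with a terminal methylene C9 and an inner carbon C1 that carries the methoxymethyl side chain. The product is `COC[C@H:1]1[CH:5]=[N:4][CH2:7][CH2:9]1`, a five-membered ring made of C1, C5, N4, C7 and C9.

Reading off the drawings: C5-C1 forms and C7-C9 forms, which joins each end of the three-atom unit to one alkene carbon. C1-C9 drops to a single bond, and C5-N4 drops from a triple to a double bond. The formal charges on N4 and C7 are gone in the product, and C1 is now a stereocentre that still bears the side chain.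

Questions to carry along the path. Do the two new bonds change side by side, or one and then the other? Where on the path does the transition state lie? How high is the barrier? The two ends of the alkene are different, one substituted and one bare, which is what makes the question of order worth asking at all.

Conventions, once, so I do not trip over them later: the bond orders are of Wiberg's kind, in the IAO basis. And for energies: unless something else is named, an energy here is an electronic energy at B3LYP-D3(BJ)/def2-SVP in the gas phase, and a barrier is counted from the complex of the two partners.

Now walk it. The thing to look at near the start of the stretch is the pair of carbon-carbon gaps between the partners. In the calculation, 2% into the stretch of the path in which the bonds change, the electronic energy at B3LYP-D3(BJ)/def2-SVP in the gas phase stands at 3.3 kcal/mol above the complex of the two partners; C5-C1 is 2.80 Å long (bond order 0.06), C7-C9 is 2.84 Å long (0.05).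

Next thing to look at is the top of the profile and what the same two contacts look like there. According to the computed path, the transition state lies at 36% of the stretch of the path in which the bonds change. By the bond changes, judged by how far the bond changes have come, the transition state is early. At that very point, at the transition state, C7-C9 and C5-C1 are about equally far along.

On the height: the path itself has a 7.7 kcal/mol barrier in electronic energy above the complex of the two partners at B3LYP-D3(BJ)/def2-SVP in the gas phase. A single-point energy on the same geometries yields a 9.6 kcal/mol barrier in electronic energy above the complex of the two partners at ωB97M-V/def2-TZVP//B3LYP-D3(BJ)/def2-SVP in the gas phase.

Beyond the top, the place to check is the product end, where the ring atoms are all joined; look again at both new bonds and at the energy. The calculation finds that 96% into the stretch of the path in which the bonds change, the electronic energy at B3LYP-D3(BJ)/def2-SVP in the gas phase stands at 50.2 kcal/mol below the complex of the two partners; C5-C1 is 1.72 Å long (bond order 0.91), C7-C9 is 1.73 Å long (0.94).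

That leaves the question of order over the whole stretch, substituted end against bare end. On this, along the path C7-C9 and C5-C1 change together.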